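On the left of `CC/[N:6]=[C:9](\C1OCCO1)[N:5](C)[C:4](C)=O>>CC[N:6](/[C:9](C1OCCO1)=[N:5]/C)[C:4](C)=O`, C9 bears a dioxolane ring, N6 bears an ethyl group, and N5 bears a methyl group and the acetyl group through C4. The step drawn here, read from left to right, is a 1,3-shift of an acyl group between the two nitrogens of an amidine. C4-N6 forms and C4-N5 breaks in the same step, while N5-C9 rises to a double bond and C9-N6 drops to a single bond. On the right, N6 carries both the ethyl group and the acetyl group, and N5 keeps its methyl group.

The forecaster reasoned that the two sides differed only in which alkyl group sat on the acylated nitrogen. It judged that the ethyl group would cost slightly more there than the methyl group, so the product should lie marginally above the reactant. For the barrier, the forecaster argued that the nitrogen would attack C4 at a poor angle. Breaking the conjugation of the acetyl group should cost energy, and twisting the amidine should add to it. The dioxolane ring should also make positive character at C9 slightly harder to build.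

Unless something else is named, an energy here is an electronic energy at ωB97M-V/def2-TZVP on geometries from B3LYP-D3(BJ)/def2-SVP in the gas phase, and a barrier is counted from the reactant at its lowest located minimum. For the saddle point of this shift, the calculation gives a barrier of 31.2 kcal/mol in electronic energy above the reactant at its lowest located minimum at ωB97M-V/def2-TZVP//B3LYP-D3(BJ)/def2-SVP in the gas phase. The blind forecast of 30.0 kcal/mol for the barrier in electronic energy above the reactant at its lowest located minimum at ωB97M-V/def2-TZVP//B3LYP-D3(BJ)/def2-SVP in the gas phase was 1.2 kcal/mol too low, which counts as a hit.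

Zero-point energy is the vibrational energy that a molecule retains even in its lowest vibrational level. Including it gives a barrier of 29.6 kcal/mol in electronic energy with zero-point energy above the reactant at its lowest located minimum at ωB97M-V/def2-TZVP//B3LYP-D3(BJ)/def2-SVP in the gas phase. Next comes a barrier of 29.5 kcal/mol in enthalpy above the reactant at its lowest located minimum at ωB97M-V/def2-TZVP//B3LYP-D3(BJ)/def2-SVP in the gas phase. Free energy gives a barrier of 29.7 kcal/mol in free energy (harmonic, 1 atm) above the reactant at its lowest located minimum at ωB97M-V/def2-TZVP//B3LYP-D3(BJ)/def2-SVP in the gas phase. With the low modes handled differently, the figure is a barrier of 29.6 kcal/mol in free energy (low modes after Grimme, 1 atm) above the reactant at its lowest located minimum at ωB97M-V/def2-TZVP//B3LYP-D3(BJ)/def2-SVP in the gas phase. The other standard state yields a barrier of 29.7 kcal/mol in free energy (harmonic, 1 M) above the reactant at its lowest located minimum at ωB97M-V/def2-TZVP//B3LYP-D3(BJ)/def2-SVP in the gas phase. On that same standard state, the low-mode treatment yields a barrier of 29.6 kcal/mol in free energy (low modes after Grimme, 1 M) above the reactant at its lowest located minimum at ωB97M-V/def2-TZVP//B3LYP-D3(BJ)/def2-SVP in the gas phase. Going from electronic energy to free energy (harmonic, 1 atm) at B3LYP-D3(BJ)/def2-SVP in the gas phase lowers the barrier, counted from the reactant at its lowest located minimum, by 1.5 kcal/mol.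

Turning to the level of theory, with the saddle point and the minima on both sides kept as optimised at B3LYP-D3(BJ)/def2-SVP, the barrier in electronic energy above the reactant at its lowest located minimum in the gas phase comes to 29.5 kcal/mol at B3LYP-D3(BJ)/def2-SVP, 30.2 kcal/mol at B3LYP/6-31G(d), 29.1 kcal/mol at ωB97X-D/def2-SVP, 30.1 kcal/mol at ωB97X-D/def2-TZVP and 31.2 kcal/mol at ωB97M-V/def2-TZVP. Level by level, set against B3LYP-D3(BJ)/def2-SVP, B3LYP/6-31G(d)//B3LYP-D3(BJ)/def2-SVP moves the barrier, counted from the reactant at its lowest located minimum, by 0.7 kcal/mol, which counts as about the same, both in electronic energy in the gas phase. Next, set against B3LYP-D3(BJ)/def2-SVP, ωB97X-D/def2-SVP//B3LYP-D3(BJ)/def2-SVP moves the barrier, counted from the reactant at its lowest located minimum, by 0.4 kcal/mol, which counts as about the same, both in electronic energy in the gas phase. Finally, set against B3LYP-D3(BJ)/def2-SVP, ωB97X-D/def2-TZVP//B3LYP-D3(BJ)/def2-SVP moves the barrier, counted from the reactant at its lowest located minimum, by 0.6 kcal/mol, which counts as about the same, both in electronic energy in the gas phase.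

What remains is where the step leads. The path ends with a 1.4 kcal/mol reaction energy in electronic energy between the minima at the two ends of the path at B3LYP-D3(BJ)/def2-SVP in the gas phase. Its two minima show a 1.4 kcal/mol reaction energy in electronic energy between the minima at the two ends of the path at ωB97M-V/def2-TZVP//B3LYP-D3(BJ)/def2-SVP in the gas phase. The separate molecules show a -1.0 kcal/mol reaction energy in electronic energy between the separate, relaxed molecules of the two sides at ωB97M-V/def2-TZVP//B3LYP-D3(BJ)/def2-SVP in the gas phase. The blind forecast of 0.5 kcal/mol for the reaction energy in electronic energy between the separate, relaxed molecules of the two sides at ωB97M-V/def2-TZVP//B3LYP-D3(BJ)/def2-SVP in the gas phase was 1.5 kcal/mol too high, which counts as a hit.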